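Start with the two partners as drawn. The first, `C[C-:9]=[N+:5]=[O:1]`, is a chain of three reacting atoms: C9, which bears a methyl group and a formal negative charge, then N5 with a formal positive charge, then the terminal oxygen O1. The second, `C=[C:6]=[NH:8]`, is a cumulated chain: a methylene end is doubly bonded to C6, and C6 is doubly bonded to N8, which carries one hydrogen. The product is `C=[C:6]1[O:1][N:5]=[C:9](C)[NH:8]1`, a ring of five atoms in which the methylene group still hangs off C6 as an outside double bond and the methyl group still sits on C9.

Comparing the two sides of `C[C-:9]=[N+:5]=[O:1].C=[C:6]=[NH:8]>>C=[C:6]1[O:1][N:5]=[C:9](C)[NH:8]1` shows what must happen. N8-C9 forms and C6-O1 forms, so the carbon end of the three-atom chain meets the nitrogen, and the oxygen end meets the central carbon of the cumulated chain. N8-C6 drops to a single bond, and O1-N5 drops to a single bond. The methylene double bond on C6 takes no part as drawn. At the transition state the reacting atoms form a ring of five atoms.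

That leaves several questions. Where on the path does the transition state lie? Do the bonds change in one go, or is there a stop on the way? How high is the barrier? And how do the two new bonds look partway through and at the end?

Two conventions come in at this point. For the energies, unless something else is named, an energy here is an electronic energy at B3LYP-D3(BJ)/def2-SVP in the gas phase, and a barrier is counted from the complex of the two partners. For the bonding, charges are IAO charges and bond orders are Wiberg bond orders in the IAO basis.

On the location of the saddle point, the transition state lies at 31% of the stretch of the path in which the bonds change, and judged by how far the bond changes have come, the transition state is early. For the course of the ring closure, along the path the bonds change in one stage.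

Now the height. The calculation finds a barrier of 20.8 kcal/mol in electronic energy above the complex of the two partners at B3LYP-D3(BJ)/def2-SVP in the gas phase. A single-point energy on the same geometry comes out as a barrier of 22.0 kcal/mol in electronic energy above the complex of the two partners at ωB97M-V/def2-TZVP//B3LYP-D3(BJ)/def2-SVP in the gas phase.

Past the saddle point, the thing to look at is the pair of contacts that close the ring, nitrogen to carbon on one side and carbon to oxygen on the other. Near the middle of the stretch, 49% into the stretch of the path in which the bonds change, the electronic energy at B3LYP-D3(BJ)/def2-SVP in the gas phase stands at 14.7 kcal/mol above the complex of the two partners; N8-C9 is 1.87 Å long (bond order 0.59), C6-O1 is 2.02 Å long (0.44). Each of the two new bonds has its own midpoint: N8-C9 is half changed at 48% of the stretch of the path in which the bonds change, and C6-O1 is half changed at 56% of that stretch.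

What remains is the product end, where the question is what lengths and bond orders the two ring bonds settle at, and where the energy stands once the five-membered ring is closed. In the computed path, 99% into the stretch of the path in which the bonds change, the electronic energy at B3LYP-D3(BJ)/def2-SVP in the gas phase stands at 40.7 kcal/mol below the complex of the two partners; N8-C9 is 1.42 Å long (bond order 1.08), C6-O1 is 1.41 Å long (1.00).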